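`C[N+:5](=[CH2:8])[CH2-:1].c1ccc([C:3]#[CH:4])nc1>>C[N:5]1[CH2:8][CH:4]=[C:3](c2ccccn2)[CH2:1]1`

`C[N+:5](=[CH2:8])[CH2-:1].CO[C:3]#[CH:4]>>CO[C:3]1=[CH:4][CH2:8][N:5](C)[CH2:1]1`

One class holds both reactions shown: taken from left to right as drawn, either one is a 1,3-dipolar cycloaddition of an azomethine ylide to an alkyne.

In both the 2-pyridyl member and the methoxy member, the left-hand side holds the same azomethine ylide: N5 carries a formal positive charge and a double bond to the methylene carbon C8, and the methylene carbon C1 on N5 carries the formal negative charge. Beside the ylide stands a terminal alkyne, with C3 triple-bonded to C4 and a hydrogen on C4. The right-hand side of each reaction is one uncharged molecule, a five-membered ring of N5, C8, C4, C3 and C1. This ring has two bonds that the left-hand side lacks: C8-C4 and C1-C3 are new bonds. C8-N5 drops to a single bond, and C4-C3 drops to a double bond; no pair of atoms bonded on the left-hand side is separated on the right-hand side. The one group that is changed stands on C3, an atom whose bonds change. C3 carries a 2-pyridyl group through a ring carbon in the 2-pyridyl member, and a methoxy group through its oxygen in the methoxy member. On the left-hand side, this group sits on the triple-bonded alkyne carbon; on the right-hand side, it sits on the ring carbon joined to C1 and double-bonded to C4.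

Neither the level nor the medium changes: each number is a reaction energy at B3LYP-D3(BJ)/def2-SVP in the gas phase; one definition serves both members: right-hand side less left-hand side, taken between the separate, relaxed molecules of the two sides; which member has the lower, that is the more negative, reaction energy is said only for differences above 1.0 kcal/mol; the four numbers rest on the structures optimised at B3LYP-D3(BJ)/def2-SVP, on which the harmonic frequencies are computed at the same level; free energy is meant at 298.15 K, with each molecule as an ideal gas at 1 atm; two molecules end as one in both reactions: translation and rotation are given up for vibration, a loss of entropy that the free energy counts and the electronic energy does not.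

The reaction energies in electronic energy are -89.9 kcal/mol (the 2-pyridyl member) and -95.9 kcal/mol (the methoxy member), so that the methoxy member lies 6.0 kcal/mol lower.

The 2-pyridyl member's reaction energy in free energy amounts to -71.0 kcal/mol, the methoxy member's to -76.4 kcal/mol, so that the methoxy member lies 5.4 kcal/mol lower.

The difference, the methoxy member's reaction energy less the 2-pyridyl member's, is what a formal exchange would cost or give: the methoxy member's reaction forwards together with the 2-pyridyl member's backwards.

From electronic energy to free energy, +18.9 kcal/mol is the shift of the 2-pyridyl member's reaction energy and +19.5 kcal/mol that of the methoxy member's: the difference goes from -6.0 kcal/mol to -5.4 kcal/mol, a change of 0.6 kcal/mol.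

The count for this class covers 545 pairs built from 374 reactions: the median shift of a reaction energy is 17.7 kcal/mol in size, the median change of a difference 0.7 kcal/mol; eight in ten differences change by 1.6 kcal/mol or less; for the 468 pairs that can be ranked in electronic energy, the ranking in free energy is the same in 429, reversed in none and too close to call in 39; this pair was itself counted.

In the case of one more pair from this class, the difference in electronic energy serves as the estimate in free energy, to within 1.6 kcal/mol eight times out of ten; the ranking is kept in 429 of 468 ranked pairs; for a single reaction energy the median shift is 17.7 kcal/mol, two times the difference's 0.7 kcal/mol or more; the accuracy of the harmonic treatment is not what these counts test.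

Carried over unchanged, this pair's difference would be off by 0.6 kcal/mol, within the 1.6 kcal/mol allowed; in electronic energy as in free energy, the lower reaction energy belongs to the methoxy member.

How often such an estimate holds was counted on some computed cases of the class; for further cases it may hold less often.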